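`O=[N:1][CH2:3][CH:9](O)[CH3:6]`

At the transition state of this step the reacting atoms N1, C3, C9 and C6 form a ring of four atoms, and each side of that ring is a bond that changes. The reaction as drawn is `O=[N:1][CH2:3][CH:9](O)[CH3:6]>>O[CH:9]=[CH2:3].O=[N:1][CH3:6]`.

Ahead of any number, the drawing has to be read with care. In the reactant `[CH3:6][CH:9](O)[CH2:3][N:1]=O` the nitroso nitrogen N1 is bonded to the methylene carbon C3, C3 is bonded to C9, and C9 carries the hydroxyl group and the methyl carbon C6. On the other side stand two molecules: `[CH2:3]=[CH:9]O`, where C9 keeps the hydroxyl group, and `[CH3:6][N:1]=O`, where the methyl carbon C6 is bonded to N1.

Setting the two sides against each other gives the list of changes, and that list needs no calculation. C6-N1 forms. C9-C6 breaks. C3-N1 breaks. C9-C3 rises to a double bond. So two bonds break and one forms, while a fourth gains double-bond character.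

What the drawing leaves open is everything a sceptic has to ask next. How high is the barrier? Where on the path does the transition state lie? How much energy does the whole step cost? Do the bonds change together or one after the other? Each of these needs its number.

Any number needs a footing. Barriers are counted from the minimum at the reactant end of the path; unless something else is named they are given in electronic energy, in the gas phase, at B3LYP-D3(BJ)/def2-SVP. The bond orders are of Wiberg's kind, in the IAO basis.

The bonds to watch on the way up are the three that are made or lost, C6-N1, C9-C6 and C3-N1, with their lengths and bond orders read at one place on the path. 26% into the stretch of the path in which the bonds change, the electronic energy at B3LYP-D3(BJ)/def2-SVP in the gas phase stands at 59.1 kcal/mol above the minimum at the reactant end of the path; C6-N1 is 2.11 Å long (bond order 0.29), C9-C6 is 2.14 Å long (0.56), C3-N1 is 1.59 Å long (0.85).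

Where, then, is the highest point of the path, and how does it stand when judged by the bond changes? The transition state comes at 37% of the stretch of the path in which the bonds change, and judged by how far the bond changes have come, the transition state is central.

How high is that point? The calculation gives a barrier of 63.2 kcal/mol in electronic energy above the minimum at the reactant end of the path at B3LYP-D3(BJ)/def2-SVP in the gas phase. Beside it stands a barrier of 72.8 kcal/mol in electronic energy above the minimum at the reactant end of the path at ωB97M-V/def2-TZVP//B3LYP-D3(BJ)/def2-SVP in the gas phase.

On the far side of the transition state the same three bonds are the ones to check. 51% into the stretch of the path in which the bonds change, the electronic energy at B3LYP-D3(BJ)/def2-SVP in the gas phase stands at 57.8 kcal/mol above the minimum at the reactant end of the path; C6-N1 is 1.83 Å long (bond order 0.72), C9-C6 is 2.45 Å long (0.11), C3-N1 is 1.71 Å long (0.64). At 51% of that stretch the path is not yet at its end: the energy there lies 44.7 kcal/mol above the minimum at the product end of the path. The step as a whole has a 13.1 kcal/mol reaction energy in electronic energy between the minima at the two ends of the path at B3LYP-D3(BJ)/def2-SVP in the gas phase.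

Do the bonds change together or one after the other? Along the path C6-N1 changes before C3-N1, and along the path C3-N1 lags behind C9-C6.

How does C3-N1 stand beside the other two at the transition state? At the transition state, C3-N1 is less advanced than C6-N1, and C9-C6 is further along than C3-N1 at the transition state.

Each bond has its own place on that stretch: C9-C6 is half changed at 29% of the stretch of the path in which the bonds change; C6-N1 is half changed at 38% of that stretch; C3-N1 is half changed at 66% of that stretch.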